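`CC(=O)c1ccccc1-[c:4]1[n:7][n:5][n:9](C)[n:6]1`

An aryl group sits on C4 and a methyl group on N9 in the reaction as drawn: `CC(=O)c1ccccc1-[c:4]1[n:7][n:5][n:9](C)[n:6]1>>CC(=O)c1ccccc1[C:4]#[N+:6][N-:9]C.[N:7]#[N:5]`.

The step drawn here, read from left to right, is a loss of dinitrogen from a 2,5-disubstituted tetrazole to a nitrile imine.

Which atoms make up the tetrazole? Its five-membered ring runs C4, N7, N5, N9, N6 and back to C4, with one carbon and four nitrogens. C4 is bonded to N7 and N6 within the ring, and N9 is bonded to N5 and N6. N5, N6 and N7 carry no substituent.

What lies beyond the ring? The third neighbour of C4 is a benzene ring, and the third neighbour of N9 is the methyl group. The benzene ring also bears an acetyl group, on the ring carbon adjacent to the one bonded to C4. The drawn change touches no bond of the benzene ring, the acetyl group or the methyl group.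

Which ring bonds are lost? Two bonds break: C4-N7 and N9-N5. N7 and N5 are direct neighbours in the ring, and these two breaks are the ones on either side of that pair, so the pair separates from the rest as one fragment. The remaining atoms C4, N6 and N9 form an open chain.

What is new in the products? N5 and N7 are joined by a triple bond in dinitrogen and bear nothing else. In the nitrile imine, C4 is joined to N6 by a triple bond, and the benzene ring is its one other neighbour. N6 bears a formal positive charge, and N9, which holds the methyl group, bears a formal negative charge.

In this class one molecule passes through the saddle point; level, geometries and harmonic frequencies: B3LYP-D3(BJ)/def2-SVP, gas phase; both barriers count from the reactant at its lowest located minimum. The energy that vibrations keep at absolute zero, the zero-point energy, differs between starting point and saddle point: that difference is added. A correction of -3.6 kcal/mol leads from 43.4 kcal/mol in electronic energy to 39.8 kcal/mol with zero-point energy. 197 reactions of the class are counted: their median correction is -3.7 kcal/mol, and four of five run from -3.9 kcal/mol to -3.6 kcal/mol. Among these reactions a correction of -3.7 kcal/mol brought the electronic barrier to the one with zero-point energy, within a margin of 0.2 kcal/mol, in at least four cases in five. For this reaction the median correction gives 39.7 kcal/mol, the computed barrier 39.8 kcal/mol: a gap of 0.1 kcal/mol, inside the margin.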